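What is the barrier of the step below, and how does its number change with the starting point of the count and with the level of theory?

In `[CH2:2]=[S+:3][O-:6].C/[CH:9]=[CH:1]\c1ccncc1>>C[C@H:9]1[CH2:2][S:3][O:6][C@H:1]1c1ccncc1`, C9 carries a methyl group, C1 carries a pyridyl ring, and the methylene end C2 is bonded to S3, which also bears O6. As drawn, from left to right, this step is a 1,3-dipolar cycloaddition of a sulfine (a thiocarbonyl oxide) to an alkene. Two bonds form, C2-C9 and O6-C1. C2-S3 and C9-C1 each drop to a single bond. The ring of `C[C@H:9]1[CH2:2][S:3][O:6][C@H:1]1c1ccncc1` holds five atoms: C9, C2, S3, O6 and C1.

From these structures the forecaster reasoned that so small a dipole should be fairly reactive. It reasoned that the pyridyl ring should lower the empty orbital of the alkene. The forecaster expected the cis arrangement of the two substituents to raise the barrier somewhat. For the reaction energy the forecaster reasoned that turning pi bonds into sigma bonds should be strongly downhill. It expected the weak sulfur-oxygen single bond of the ring and the lost conjugation with the pyridyl ring to temper that release.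

What follows is electronic energy at ωB97M-V/def2-TZVP on geometries from B3LYP-D3(BJ)/def2-SVP in the gas phase wherever nothing else is named, with each barrier counted from the separated molecules. For the climb to the saddle point, the calculation arrives at a barrier of 20.1 kcal/mol in electronic energy above the separated molecules at ωB97M-V/def2-TZVP//B3LYP-D3(BJ)/def2-SVP in the gas phase. On the height of that climb, the blind forecast of 17.0 kcal/mol for the barrier in electronic energy above the separated molecules at ωB97M-V/def2-TZVP//B3LYP-D3(BJ)/def2-SVP in the gas phase came out 3.1 kcal/mol too low.

The separated molecules are one zero of the count, and the complex of the two partners is another. From that second zero the calculation has a barrier of 25.6 kcal/mol in electronic energy above the complex of the two partners at ωB97M-V/def2-TZVP//B3LYP-D3(BJ)/def2-SVP in the gas phase. The gap between the two zeros can also be read at the level of the geometries. Counted from the complex of the two partners the barrier in electronic energy at B3LYP-D3(BJ)/def2-SVP in the gas phase is 8.2 kcal/mol higher than counted from the separated molecules. One caution: in a basis of this size each partner borrows the other's basis functions once the two are close, which lowers the complex and the transition state by a few kcal/mol against the separated molecules (basis-set superposition).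

Next comes the method, with the structures left as they are. Keeping the structures of the saddle point and of the minima on both sides as B3LYP-D3(BJ)/def2-SVP gave them, the barrier in electronic energy above the separated molecules in the gas phase is 8.4 kcal/mol at B3LYP-D3(BJ)/def2-SVP, 13.1 kcal/mol at M06-2X/6-31G(d), 21.8 kcal/mol at ωB97X-D/def2-TZVP and 20.1 kcal/mol at ωB97M-V/def2-TZVP. Read as shifts, set against B3LYP-D3(BJ)/def2-SVP, M06-2X/6-31G(d)//B3LYP-D3(BJ)/def2-SVP raises the barrier, counted from the separated molecules, by 4.7 kcal/mol, both in electronic energy in the gas phase, and set against B3LYP-D3(BJ)/def2-SVP, ωB97X-D/def2-TZVP//B3LYP-D3(BJ)/def2-SVP raises the barrier, counted from the separated molecules, by 13.4 kcal/mol, both in electronic energy in the gas phase.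

Solvent models come last: going from the gas phase to a conductor-like polarizable continuum model of acetonitrile at B3LYP-D3(BJ)/def2-SVP, in electronic energy, moves the barrier, counted from the separated molecules, by 0.3 kcal/mol, which counts as about the same, and going from the gas phase to the SMD (solvation model based on density) continuum model of acetonitrile at B3LYP-D3(BJ)/def2-SVP, in electronic energy, moves the barrier, counted from the separated molecules, by 0.4 kcal/mol, which counts as about the same. The second solvent gets the same treatment: going from the gas phase to a conductor-like polarizable continuum model of toluene at B3LYP-D3(BJ)/def2-SVP, in electronic energy, moves the barrier, counted from the separated molecules, by 0.3 kcal/mol, which counts as about the same, and going from the gas phase to the SMD (solvation model based on density) continuum model of toluene at B3LYP-D3(BJ)/def2-SVP, in electronic energy, moves the barrier, counted from the separated molecules, by 0.2 kcal/mol, which counts as about the same.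

That leaves the question of where the step leads. The step has a reaction energy of -31.0 kcal/mol in electronic energy between the minima at the two ends of the path at ωB97M-V/def2-TZVP//B3LYP-D3(BJ)/def2-SVP in the gas phase. The path shows a reaction energy of -36.4 kcal/mol in electronic energy between the minima at the two ends of the path at B3LYP-D3(BJ)/def2-SVP in the gas phase. The calculation reports a reaction energy of -36.5 kcal/mol in electronic energy between the separate, relaxed molecules of the two sides at ωB97M-V/def2-TZVP//B3LYP-D3(BJ)/def2-SVP in the gas phase. The blind forecast of -30.0 kcal/mol for the reaction energy in electronic energy between the separate, relaxed molecules of the two sides at ωB97M-V/def2-TZVP//B3LYP-D3(BJ)/def2-SVP in the gas phase came out 6.5 kcal/mol too high.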